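When these two meet, `N#CC[N:2]=[N+:6]=[N-:8].C[C:3]#[C:9]c1ccccn1>>C[c:3]1[n:2](CC#N)[n:6][n:8][c:9]1-c1ccccn1`, how high is the barrier, and what does the transition state look like?

The forecaster thought first of a neutral azide meeting a neutral, unactivated alkyne with no catalyst present. Let us start from that same place and read the drawing slowly, before any number of the calculation comes in. Partner A is `N#CC[N:2]=[N+:6]=[N-:8]`, which bears N2, N6 and N8, and partner B is `C[C:3]#[C:9]c1ccccn1`, which bears C3 and C9. On the drawing, N2 carries the cyanomethyl group, C3 a methyl group and C9 a pyridine ring. Two bonds form: N2-C3 and N8-C9. The product has a five-membered ring. The step drawn here, read from left to right, is a 1,3-dipolar cycloaddition of an azide to an alkyne.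

Now follow the forecast from those structures alone. The forecaster reasoned that the barrier would be the intrinsic one for these two neutral partners. It reasoned that both pi systems would have to distort and align, and that a good deal of bond making would be needed before the new ring paid anything back. The forecaster expected the substituents to change this barrier only slightly. It expected the pyridine ring to polarize the triple bond and, mistakenly, to leave C9 the more electron-poor alkyne carbon; by conjugation this ring makes the far carbon, C3, the more electron-poor one. The forecaster expected N8-C9 to be the shorter of the two new bonds at the transition state. N2-C3 should be the longer one, since the groups on N2 and C3 would press on one another. The forecaster judged that neither bond would be close to its final length, and that the transition state would lie near the middle of the path.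

Now we can turn to the calculation, and we begin at the saddle point, which has a single imaginary frequency of 356i cm-1. Take the lengths one at a time. The optimised structure has N2-C3 measuring 2.27 Å at the transition state. The forecast of 2.30 Å for N2-C3 was 0.03 Å too long, which counts as a hit. The other new bond shows N8-C9 measuring 2.21 Å. The forecast of 2.15 Å for N8-C9 was 0.06 Å too short, which counts as a hit. Side by side, N8-C9 at the transition state, 2.21 Å, is shorter than N2-C3, 2.27 Å. For scale, the finished ring has N2-C3 measuring 1.37 Å at the product end of the path and N8-C9 measuring 1.37 Å.

Lengths alone leave your second question open, so let us ask how far along the path this point stands. For that we need bond orders. The bond orders are of Wiberg's kind, in the IAO basis and the charges are IAO charges, at B3LYP-D3(BJ)/def2-SVP. The two new bonds show a bond order of 0.23 for N2-C3 at the transition state and a bond order of 0.27 for N8-C9. The two bonds within the partners stand at a bond order of 2.15 for N6-N8 and a bond order of 2.44 for C3-C9. As a share of the whole change, N2-C3 stands at 18% of its change in bond order, and N8-C9 stands at 21% of its change in bond order. On average the two forming bonds stand at 20% of their change in bond order. The blind forecast that the transition state would be central does not hold: the transition state is early. At the transition state, N8-C9 and N2-C3 are about equally far along, with a synchronicity of 0.93 at the transition state. Along the path the bonds change in one stage.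

That leaves the energy, which is the part you asked about at the start. Unless the sentence names something else, read every energy as free energy (low modes after Grimme, 1 atm) at ωB97M-V/def2-TZVP on geometries from B3LYP-D3(BJ)/def2-SVP in the gas phase and every barrier as measured from the complex of the two partners. Begin with the orbitals of the two partners. The gap from the HOMO of partner A to the LUMO of partner B at B3LYP-D3(BJ)/def2-SVP, 6.7 eV, is larger than the gap from the HOMO of partner B to the LUMO of partner A at B3LYP-D3(BJ)/def2-SVP, 4.9 eV. Then consider the price of bending each partner into its shape at the saddle point. The electronic distortion energy of partner B at B3LYP-D3(BJ)/def2-SVP in the gas phase, 10.7 kcal/mol, is smaller than that of partner A, 17.1 kcal/mol. Once bent, the two partners meet with an electronic interaction energy of -13.7 kcal/mol between the two distorted partners at the transition state at B3LYP-D3(BJ)/def2-SVP in the gas phase. The 17.1 kcal/mol of electronic energy to distort partner A, the 10.7 kcal/mol of electronic energy to distort partner B and the electronic interaction energy of -13.7 kcal/mol between them add up to the barrier of 14.1 kcal/mol in electronic energy above the separated molecules at B3LYP-D3(BJ)/def2-SVP in the gas phase.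

Look at the whole path next. Its two ends stand apart by a reaction energy of -66.1 kcal/mol at ωB97M-V/def2-TZVP//B3LYP-D3(BJ)/def2-SVP in the gas phase, in free energy (low modes after Grimme, 1 atm), between the minima at the two ends of the path. The climb to the saddle point comes out as a 25.9 kcal/mol barrier at ωB97M-V/def2-TZVP//B3LYP-D3(BJ)/def2-SVP in the gas phase, in free energy (low modes after Grimme, 1 atm), above the complex of the two partners. The blind forecast of 27.0 kcal/mol for the barrier in free energy (low modes after Grimme, 1 atm) above the complex of the two partners at ωB97M-V/def2-TZVP//B3LYP-D3(BJ)/def2-SVP in the gas phase was 1.1 kcal/mol too high, which counts as a hit.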